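Which bonds have to break, and which have to change their order, in `FC(F)(F)O[C:7]1=[CH:6][C@H:4]2CC[C@@H:5]1[C:8]2=[O:1]>>[O+:1]#[C-:8].FC(F)(F)O[C:7]1=[CH:5]CC[CH:4]=[CH:6]1`?

As drawn, from left to right, this step is a cheletropic loss of carbon monoxide from a cyclic ketone to a diene.

C4-C8 and C5-C8 are the two bonds that break, and both of them end at the carbonyl carbon. No pair of atoms that stands apart in the reactant is joined in the products. The remaining changes are changes of order. C4-C6 rises to a double bond, C7-C5 rises to a double bond, and C6-C7 drops to a single bond. C8-O1 rises to a triple bond.

Now look at where these atoms stand in the reactant. It is a bridged bicyclic ketone with two bridgehead carbons, C4 and C5, each of which carries one hydrogen and is a stereocentre. Three bridges join them. The one-atom bridge is C8, whose neighbours are C4, C5 and the carbonyl oxygen O1. The two-atom bridge of C6 and C7 holds the ring's double bond: C6 is bonded to C4 and carries one hydrogen, while C7 is bonded to C5 and carries the trifluoromethoxy group through its oxygen. The third bridge is two methylene groups, and these are bonded to C4 and C5 on both sides of the reaction. C8 belongs to two five-membered rings, and C4, C6, C7 and C5 are part of the six-membered ring that leaves C8 out.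

In the product that ring stands alone, and C4, C6, C7, C5 form its diene, with C4 and C5 as the ends, each bearing one hydrogen and neither a stereocentre any longer, and the trifluoromethoxy group on the inner carbon C7. C8 has no carbon neighbour left and is bonded to O1 alone, as carbon monoxide.

Counted from the reactant at its lowest located minimum; in this class one molecule passes through the saddle point; all at B3LYP-D3(BJ)/def2-SVP, geometries and harmonic frequencies too, as an ideal gas at 298.15 K and 1 atm.

A Gibbs free energy of activation adds to the electronic barrier the changes in zero-point energy, thermal enthalpy and, times minus the temperature, entropy.

A correction of -3.4 kcal/mol leads from 32.9 kcal/mol in electronic energy to 29.5 kcal/mol in free energy.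

One molecule keeps its translation and nearly all its rotation: the entropy term alone comes to -1.4 kcal/mol.

383 reactions of the class are counted: their median correction is -3.0 kcal/mol, and four of five run from -3.6 kcal/mol to -2.4 kcal/mol; here it lies inside that range.

For a further reaction of the class: its electronic barrier less 3.0 kcal/mol, margin 0.6 kcal/mol: enough in at least four of five counted reactions.

For this reaction the median correction gives 29.9 kcal/mol, the computed barrier 29.5 kcal/mol: a gap of 0.4 kcal/mol, inside the margin.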